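Which bonds change in the reaction `O=[S:9]1(=O)[CH2:5][CH:4]=[CH:8][C@@H:2]1c1ccc(F)cc1>>O=[S:9]=O.Fc1ccc(/[CH:2]=[CH:8]/[CH:4]=[CH2:5])cc1`, and how high is its barrier?

The bonds to be broken are C5-S9 and C2-S9; the bonds to be made are double ones between atoms already joined: C5-C4 rises to a double bond and C8-C2 rises to a double bond, while C4-C8 drops to a single bond. The reactant is a five-membered ring of S9, C5, C4, C8 and C2. S9 bears two oxygen atoms and is bonded to C5, a methylene carbon, and to C2, which carries one hydrogen and the para-fluorophenyl group. C4 and C8 each carry one hydrogen and share the one carbon-carbon double bond of the ring. C2 is the one stereocentre of the reactant as drawn, and in the products it is gone, for C2 is there a doubly bonded carbon. The two carbon-sulfur bonds are the whole link between the sulfur atom and the carbon framework, so with both broken the ring is gone and one molecule has become two. S9 leaves with both of its oxygen atoms as sulfur dioxide. The other product is an open chain of four carbons, C5, C4, C8 and C2, in which C5 is a terminal methylene and C2 carries the aryl ring. This diene has its double bonds at C5-C4 and C8-C2, joined through C4-C8, and C8-C2 is drawn trans, with the aryl ring and C4 on opposite sides. No bond of the aryl ring and no bond to fluorine changes as drawn.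

The remaining question is the height of the barrier for this one step. No structure was relaxed in a solvent: each number there rests on single points at the gas-phase geometries and is set against the gas phase; energies are electronic, at B3LYP-D3(BJ)/def2-SVP, the barrier counted from the minimum at the reactant end of the path; 0.5 kcal/mol or less counts as about the same. The calculation finds a barrier of 15.6 kcal/mol in the gas phase for this loss of sulfur dioxide. With the conductor-like model, acetonitrile raises the barrier by 0.9 kcal/mol; toluene raises it by 0.5 kcal/mol: the second counts as about the same as in the gas phase. With SMD, acetonitrile raises the barrier by 0.7 kcal/mol; toluene raises it by 0.1 kcal/mol: the second counts as about the same as in the gas phase. Which of the two continuum models is used, the conductor-like one or SMD, moves the barrier by no more than 0.5 kcal/mol for either solvent. The charges are IAO charges. The labelled atoms are S9 of the ring and the carbons C2, C4, C5 and C8, and at them C5-S9 and C2-S9 break, C5-C4 and C8-C2 rise to double bonds, and C4-C8 drops to a single bond. The labelled atoms bear 0.59 e less charge, whatever its sign, at the transition state than at the reactant end of the path. Take 100 steps computed alike whose labelled atoms bear over 0.10 e less charge, signs aside, at the transition state: acetonitrile in the conductor-like model lowers the barrier in 31 of them, leaves it about the same in 36 and raises it in 33; this step is among the 33 with the higher barrier; in SMD acetonitrile raises this step's barrier. For steps of this kind the more reliable ωB97M-V/def2-TZVP puts the gas-phase barrier about 14 kcal/mol higher than B3LYP-D3(BJ)/def2-SVP does, which would make it about 30 kcal/mol for this step.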